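How high is the barrier of the step `[CH:1]#[N+:6][NH-:9].C/[CH:7]=[CH:5]\OC(F)(F)F>>C[C@@H:7]1[NH:9][N:6]=[CH:1][C@@H:5]1OC(F)(F)F`, and how does that number depend on its starting point, its level of theory and its medium?

C1 carries one hydrogen and is bonded to N6, which bears the positive formal charge. N9 carries a hydrogen and the negative formal charge. In the alkene, C7 bears the methyl group and C5 bears the trifluoromethoxy group through its oxygen, and the two groups stand cis as drawn. Two bonds form, C1-C5 and N9-C7, while C1-N6 drops from a triple to a double bond and C5-C7 drops to a single bond. The product is a five-membered ring.

As drawn, from left to right, this step is a 1,3-dipolar cycloaddition of a nitrile imine to an alkene.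

From these structures one would expect the barrier to be set mainly by the distortion needed to bend the linear dipole and pyramidalize the alkene carbons. The forecaster reasoned that new bonds to two substituted carbons should raise the barrier somewhat. It also thought that C5 beside C1 was the less matched orientation, with the oxygen's donor character damped by the trifluoromethyl group. The forecaster expected a very exothermic reaction, since a charge-separated dipole and a pi bond would become two new sigma bonds in a five-membered ring. The substituents should change this only slightly.

Unless the sentence names something else, read every energy as electronic energy at ωB97M-V/def2-TZVP on geometries from B3LYP-D3(BJ)/def2-SVP in the gas phase and every barrier as measured from the separated molecules.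

The calculation gives a barrier that comes to 10.3 kcal/mol in electronic energy above the separated molecules at ωB97M-V/def2-TZVP//B3LYP-D3(BJ)/def2-SVP in the gas phase.

The blind forecast of 13.0 kcal/mol for the barrier in electronic energy above the separated molecules at ωB97M-V/def2-TZVP//B3LYP-D3(BJ)/def2-SVP in the gas phase came out 2.7 kcal/mol too high.

The two partners can also meet first, and their complex is a starting point of its own. Taken from there, the same saddle point carries a barrier that comes to 14.8 kcal/mol in electronic energy above the complex of the two partners at ωB97M-V/def2-TZVP//B3LYP-D3(BJ)/def2-SVP in the gas phase.

The distance between the two zeros comes next. Counted from the complex of the two partners the barrier in electronic energy at B3LYP-D3(BJ)/def2-SVP in the gas phase is 6.4 kcal/mol higher than counted from the separated molecules. The depth of the complex is no sharp number here: in a double-zeta basis close partners borrow each other's basis functions, and that lowers both the complex and the transition state by a few kcal/mol against the separated molecules.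

Now the level of theory, with the structures left untouched. With the saddle point and the minima on both sides kept as optimised at B3LYP-D3(BJ)/def2-SVP, the barrier in electronic energy above the separated molecules in the gas phase comes to 6.6 kcal/mol at B3LYP-D3(BJ)/def2-SVP, 11.4 kcal/mol at B3LYP/6-31G(d), 11.4 kcal/mol at M06-2X/def2-TZVP and 10.3 kcal/mol at ωB97M-V/def2-TZVP. Written as a shift, with B3LYP-D3(BJ)/def2-SVP as the reference, B3LYP/6-31G(d)//B3LYP-D3(BJ)/def2-SVP gives a barrier, counted from the separated molecules, that is 4.8 kcal/mol higher, in electronic energy in the gas phase. Next to it, with B3LYP-D3(BJ)/def2-SVP as the reference, M06-2X/def2-TZVP//B3LYP-D3(BJ)/def2-SVP gives a barrier, counted from the separated molecules, that is 4.8 kcal/mol higher, in electronic energy in the gas phase.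

The continuum media come last. The barrier, counted from the separated molecules, rises by 2.3 kcal/mol on the way from the gas phase into a conductor-like polarizable continuum model of acetonitrile, at B3LYP-D3(BJ)/def2-SVP, in electronic energy; the barrier, counted from the separated molecules, rises by 1.1 kcal/mol on the way from the gas phase into the SMD (solvation model based on density) continuum model of acetonitrile, at B3LYP-D3(BJ)/def2-SVP, in electronic energy. The other medium comes next. The barrier, counted from the separated molecules, rises by 1.3 kcal/mol on the way from the gas phase into a conductor-like polarizable continuum model of toluene, at B3LYP-D3(BJ)/def2-SVP, in electronic energy; the barrier, counted from the separated molecules, moves by 0.2 kcal/mol on the way from the gas phase into the SMD (solvation model based on density) continuum model of toluene, at B3LYP-D3(BJ)/def2-SVP, in electronic energy: the two values count as about the same.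

What remains is where the step leads. The step shows a reaction energy that comes to -66.8 kcal/mol in electronic energy between the separate, relaxed molecules of the two sides at ωB97M-V/def2-TZVP//B3LYP-D3(BJ)/def2-SVP in the gas phase.

The blind forecast of -50.0 kcal/mol for the reaction energy in electronic energy between the separate, relaxed molecules of the two sides at ωB97M-V/def2-TZVP//B3LYP-D3(BJ)/def2-SVP in the gas phase came out 16.8 kcal/mol too high.

The path has a reaction energy that comes to -61.7 kcal/mol in electronic energy between the minima at the two ends of the path at ωB97M-V/def2-TZVP//B3LYP-D3(BJ)/def2-SVP in the gas phase.

Its ends also carry a reaction energy that comes to -54.9 kcal/mol in electronic energy between the minima at the two ends of the path at B3LYP-D3(BJ)/def2-SVP in the gas phase.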